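A: How high is the barrier of this step, and how far does that number differ from level to level?

B: Start with the step as drawn: `C[C:2](C)(/[CH:7]=[CH:8]/c1ccccc1)[S:6][C:9]#[N:3]>>C[C:2](C)=[CH:7][C@@H:8](c1ccccc1)[N:3]=[C:9]=[S:6]`. On the left, C2 carries two methyl groups and S6, and it is joined to C7. C7 is doubly bonded to C8, and C8 bears the phenyl ring. S6 carries C9, the cyano carbon, which ends in N3. On the right, N3 sits on C8, next to the phenyl ring, and C9 stands between N3 and S6. C2 keeps its two methyl groups.

So S6-C2 breaks and N3-C8 forms. C2-C7 rises to a double bond, C7-C8 drops to a single bond, N3-C9 drops from a triple to a double bond, and C9-S6 rises to a double bond. The step drawn here, read from left to right, is a [3,3]-sigmatropic rearrangement of an allylic cyanate or thiocyanate to an isocyanate or isothiocyanate.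

At the saddle point, the reacting atoms C2, S6, C9, N3, C8 and C7 form a ring of six atoms. The saddle point and the minima on both sides were optimised at B3LYP-D3(BJ)/def2-SVP, and every other level is a single point on those structures. How high is the barrier, then, and what do the single points give?

Here the level is B3LYP-D3(BJ)/def2-SVP in the gas phase, energies are told in electronic energy and a barrier is measured from the reactant at its lowest located minimum, save where something else is named. The calculation finds a 13.7 kcal/mol barrier in electronic energy above the reactant at its lowest located minimum at B3LYP-D3(BJ)/def2-SVP in the gas phase. One single point comes to a 15.1 kcal/mol barrier in electronic energy above the reactant at its lowest located minimum at B3LYP/def2-SVP//B3LYP-D3(BJ)/def2-SVP in the gas phase. The other single point comes to a 12.5 kcal/mol barrier in electronic energy above the reactant at its lowest located minimum at B3LYP-D3(BJ)/6-31G(d)//B3LYP-D3(BJ)/def2-SVP in the gas phase.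

What about the product end of the step? For the isothiocyanate, the optimised structures yield a -7.7 kcal/mol reaction energy in electronic energy between the reactant and the product, each at its lowest located minimum at B3LYP-D3(BJ)/def2-SVP in the gas phase. The first single point gives a -9.4 kcal/mol reaction energy in electronic energy between the reactant and the product, each at its lowest located minimum at B3LYP/def2-SVP//B3LYP-D3(BJ)/def2-SVP in the gas phase. The second gives a -5.7 kcal/mol reaction energy in electronic energy between the reactant and the product, each at its lowest located minimum at B3LYP-D3(BJ)/6-31G(d)//B3LYP-D3(BJ)/def2-SVP in the gas phase.

Now back to the barrier, and to what separates each single point from the level of the geometry, taken in the same order. At B3LYP-D3(BJ)/def2-SVP, in electronic energy, the D3(BJ) dispersion term lowers the barrier, counted from the reactant at its lowest located minimum, by 1.4 kcal/mol. With B3LYP-D3(BJ)/def2-SVP as the reference, B3LYP-D3(BJ)/6-31G(d)//B3LYP-D3(BJ)/def2-SVP gives a barrier, counted from the reactant at its lowest located minimum, that is 1.2 kcal/mol lower, in electronic energy in the gas phase. Outside that comparison, ωB97M-V/def2-TZVP, which benchmarks usually find more accurate, gives this step a barrier of 22.7 kcal/mol and a reaction energy of -1.7 kcal/mol on the same geometries.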